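`C/[N:9]=[N+:8](\C)[N-:2]C(=O)C(F)(F)F.CO[C:5]#[C:1]C>>CO[C:5]1=[C:1](C)[N:9](C)[N:8](C)[N:2]1C(=O)C(F)(F)F`

`COC(=O)[N-:2]/[N+:8](C)=[N:9]/C.CO[C:5]#[C:1]C>>COC(=O)[N:2]1[N:8](C)[N:9](C)[C:1](C)=[C:5]1OC`

One class holds both reactions shown: taken from left to right as drawn, either one is a 1,3-dipolar cycloaddition of an azimine to an alkyne.

The one change between the two reactions lies on N2: the trifluoroacetyl member carries a trifluoroacetyl group there, the methoxycarbonyl member a methoxycarbonyl group. On the left-hand side of each stand two molecules. One is the azimine, a chain of three nitrogen atoms, N9, N8 and N2, drawn with a double bond N9-N8, a positive formal charge on N8 and a negative one on N2; N9 and N8 each bear a methyl group. The other is an alkyne whose triple bond C1-C5 has a methyl group on C1 and a methoxy group on C5. On the right-hand side of each stands one molecule, a ring of five atoms in the sequence N2, N8, N9, C1, C5, with no formal charges. The right-hand side has two bonds that the left-hand side has not: N9-C1 and N2-C5. Of the bonds on the left-hand side, none is gone as drawn; N9-N8 drops to a single bond, and C1-C5 is a double bond in the ring. The changed group stands directly on N2 on both sides: on the left on the negatively charged end of the chain, on the right on a ring atom bonded to N8 and C5. Each group joins N2 through its carbonyl carbon, and the part that distinguishes the two, a trifluoromethyl group in the one member and a methoxy group in the other, stands on that carbon.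

Reactants and products keep the structures optimised at B3LYP-D3(BJ)/def2-SVP, at whichever level their energy is computed; for both members the reaction energy is taken between the separate, relaxed molecules of the two sides, right-hand side less left-hand side; the reaction energies compared are electronic ones, for the gas phase; lower means more negative or less positive, and a lower member is named only where the two differ by more than 1.0 kcal/mol.

At M06-2X/def2-TZVP the trifluoroacetyl member shows a reaction energy of -64.7 kcal/mol, the methoxycarbonyl member one of -66.7 kcal/mol; the difference comes to 2.0 kcal/mol, and the lower value belongs to the methoxycarbonyl member.

For the reaction energy at ωB97M-V/def2-TZVP the calculation returns -68.9 kcal/mol for the trifluoroacetyl member and -69.7 kcal/mol for the methoxycarbonyl member, 0.8 kcal/mol from each other: no lower member is named.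

On paper, the methoxycarbonyl member's reaction forwards and the trifluoroacetyl member's backwards add up to an exchange, whose energy is the methoxycarbonyl member's reaction energy less the trifluoroacetyl member's.

As the level changes, the trifluoroacetyl member's reaction energy shifts by -4.2 kcal/mol, the methoxycarbonyl member's by -3.0 kcal/mol; that takes the difference from -2.0 kcal/mol to -0.8 kcal/mol: a change of 1.2 kcal/mol.

Within the class (590 counted pairs from 390 reactions), one reaction energy shifts by 2.8 kcal/mol and a pair's difference by 0.3 kcal/mol (median sizes); in eight pairs out of ten the difference changes by 0.7 kcal/mol at most; of 488 pairs with a lower member at M06-2X/def2-TZVP, that member is still the lower at ωB97M-V/def2-TZVP in 459, the other one in none, and the call is too close in 29; the pairs counted for the class include this pair.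

For a pair of the class that was not counted, the difference at ωB97M-V/def2-TZVP can be put equal to the one at M06-2X/def2-TZVP, a rule that is off by 0.7 kcal/mol or less eight times out of ten; in 459 of the 488 ranked pairs the lower member stays the same; for a single reaction energy the median shift is 2.8 kcal/mol: at least twice a difference's 0.3 kcal/mol; what is measured is the change of level, not the error of either level.

This pair's own difference changes by 1.2 kcal/mol between the two settings, outside the rule's 0.7 kcal/mol; and a ranking is possible at M06-2X/def2-TZVP (the methoxycarbonyl member lower) but not at ωB97M-V/def2-TZVP.

How often such an estimate holds was counted on some computed cases of the class; for further cases it may hold less often.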